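`CC(=O)[CH:9]=[N+:8]=[N-:4].Fc1ccc(C[C:5]#[CH:2])cc1`

The ring of atoms in which the bonds change at the saddle point has five members, C9, N8, N4, C5 and C2, and the reaction as drawn is `CC(=O)[CH:9]=[N+:8]=[N-:4].Fc1ccc(C[C:5]#[CH:2])cc1>>CC(=O)[C@H:9]1[N:8]=[N:4][C:5](Cc2ccc(F)cc2)=[CH:2]1`. The step drawn here, read from left to right, is a 1,3-dipolar cycloaddition of a diazo compound to an alkyne.

Which bonds must change? C9 carries the carbonyl group and hydrogen, and N4 is the end atom of the diazo group. C2 is the alkyne carbon with hydrogen on it, and C5 is the alkyne carbon joined to the methylene group of the fluorophenyl side chain. Two bonds form, C9-C2 and N4-C5. C9-N8 drops to a single bond in the same step. C2-C5, drawn triple in the alkyne, stands as a double bond in the product. The saddle point is s-trans: the non-reacting carbonyl group on C9 has its oxygen on the side of its bond to C9 away from the double bond C9-N8.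

Where was this saddle point found? The saddle point and the minima on both sides were optimised at B3LYP-D3(BJ)/def2-SVP, and every other level named below is a single point on those structures. Two questions stay open. What does each other level do to the barrier, and what value stands at each level? Unless something else is named, barriers are counted from the separated molecules and given in electronic energy, in the gas phase, at B3LYP-D3(BJ)/def2-SVP.

What does B3LYP/6-31G(d) do to the barrier? From B3LYP-D3(BJ)/def2-SVP to B3LYP/6-31G(d)//B3LYP-D3(BJ)/def2-SVP the barrier, counted from the separated molecules, rises by 6.5 kcal/mol; both barriers are in electronic energy in the gas phase.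

And B3LYP/def2-SVP, with its other basis set? From B3LYP-D3(BJ)/def2-SVP to B3LYP/def2-SVP//B3LYP-D3(BJ)/def2-SVP the barrier, counted from the separated molecules, rises by 8.5 kcal/mol; both barriers are in electronic energy in the gas phase.

What of M06-2X/6-31G(d)? From B3LYP-D3(BJ)/def2-SVP to M06-2X/6-31G(d)//B3LYP-D3(BJ)/def2-SVP the barrier, counted from the separated molecules, rises by 1.8 kcal/mol; both barriers are in electronic energy in the gas phase.

What of ωB97X-D/def2-SVP, and of ωB97X-D/def2-TZVP? From B3LYP-D3(BJ)/def2-SVP to ωB97X-D/def2-SVP//B3LYP-D3(BJ)/def2-SVP the barrier, counted from the separated molecules, rises by 3.0 kcal/mol; both barriers are in electronic energy in the gas phase. For the second of these, from B3LYP-D3(BJ)/def2-SVP to ωB97X-D/def2-TZVP//B3LYP-D3(BJ)/def2-SVP the barrier, counted from the separated molecules, rises by 6.3 kcal/mol; both barriers are in electronic energy in the gas phase.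

How high, then, is the barrier itself at each level? Level after level on the same structures (the saddle point and the minima on both sides, from B3LYP-D3(BJ)/def2-SVP), the barrier in electronic energy above the separated molecules in the gas phase reads 13.1 kcal/mol at B3LYP-D3(BJ)/def2-SVP, 19.6 kcal/mol at B3LYP/6-31G(d), 21.6 kcal/mol at B3LYP/def2-SVP, 14.9 kcal/mol at M06-2X/6-31G(d), 16.1 kcal/mol at ωB97X-D/def2-SVP and 19.4 kcal/mol at ωB97X-D/def2-TZVP.

Now the whole step, from the two separate molecules to the product. The calculation assigns it a reaction energy of -48.7 kcal/mol at B3LYP-D3(BJ)/def2-SVP in the gas phase, in electronic energy, between the separate, relaxed molecules of the two sides. The first single point gives a reaction energy of -44.8 kcal/mol at B3LYP/6-31G(d)//B3LYP-D3(BJ)/def2-SVP in the gas phase, in electronic energy, between the separate, relaxed molecules of the two sides. Next stands a reaction energy of -41.4 kcal/mol at B3LYP/def2-SVP//B3LYP-D3(BJ)/def2-SVP in the gas phase, in electronic energy, between the separate, relaxed molecules of the two sides. Then comes a reaction energy of -53.8 kcal/mol at M06-2X/6-31G(d)//B3LYP-D3(BJ)/def2-SVP in the gas phase, in electronic energy, between the separate, relaxed molecules of the two sides. The series goes on with a reaction energy of -55.1 kcal/mol at ωB97X-D/def2-SVP//B3LYP-D3(BJ)/def2-SVP in the gas phase, in electronic energy, between the separate, relaxed molecules of the two sides. It closes with a reaction energy of -49.4 kcal/mol at ωB97X-D/def2-TZVP//B3LYP-D3(BJ)/def2-SVP in the gas phase, in electronic energy, between the separate, relaxed molecules of the two sides.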